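In `c1ccc([C:2]#[N+:9][S-:8])cc1.Fc1ccccc1[CH:3]=[CH2:5]>>Fc1ccccc1[C@@H:3]1[S:8][N:9]=[C:2](c2ccccc2)[CH2:5]1` two bonds have to be made, C2-C5 and S8-C3. On the alkene side, C3 and C5 start out joined by a double bond, and C5-C3 drops to a single bond. On the other partner, C2-N9 is drawn triple on the left and double on the right. S8 carries the formal negative charge there and N9 the formal positive charge, and neither formal charge is left in the drawn product. S8 stays attached to N9 all the way across. Reading the product atom by atom, C3 carries the fluorophenyl group and now sits on sulfur, C2 carries the phenyl group, and C5 is the methylene end joined to C2. The product is a five-membered ring of C3, S8, N9, C2 and C5.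

The step drawn here, read from left to right, is a 1,3-dipolar cycloaddition of a nitrile sulfide to an alkene.

The saddle point and the minima on both sides were optimised at B3LYP-D3(BJ)/def2-SVP, and every other level here is a single point on those geometries. Anyone planning this reaction has two plain questions. How high is the barrier for these two molecules? And how much does that figure differ from one level to another?

Unless something else is named, barriers are counted from the separated molecules and given in electronic energy, in the gas phase, at B3LYP-D3(BJ)/def2-SVP. The calculation gives a 2.4 kcal/mol barrier in electronic energy above the separated molecules at B3LYP-D3(BJ)/def2-SVP in the gas phase. For the whole step, the same level has a reaction energy of -42.9 kcal/mol in electronic energy between the separate, relaxed molecules of the two sides at B3LYP-D3(BJ)/def2-SVP in the gas phase.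

Now keep the geometries and take the next level. The barrier comes out as a 7.6 kcal/mol barrier in electronic energy above the separated molecules at M06-2X/6-31G(d)//B3LYP-D3(BJ)/def2-SVP in the gas phase. The whole step comes to a reaction energy of -47.9 kcal/mol in electronic energy between the separate, relaxed molecules of the two sides at M06-2X/6-31G(d)//B3LYP-D3(BJ)/def2-SVP in the gas phase. With B3LYP-D3(BJ)/def2-SVP as the reference, M06-2X/6-31G(d)//B3LYP-D3(BJ)/def2-SVP gives a barrier, counted from the separated molecules, that is 5.2 kcal/mol higher, in electronic energy in the gas phase.

The same geometries serve once more. Here the saddle point lies at an 8.3 kcal/mol barrier in electronic energy above the separated molecules at ωB97X-D/6-311+G(d,p)//B3LYP-D3(BJ)/def2-SVP in the gas phase. For the ring product, this single point yields a reaction energy of -48.2 kcal/mol in electronic energy between the separate, relaxed molecules of the two sides at ωB97X-D/6-311+G(d,p)//B3LYP-D3(BJ)/def2-SVP in the gas phase. With B3LYP-D3(BJ)/def2-SVP as the reference, ωB97X-D/6-311+G(d,p)//B3LYP-D3(BJ)/def2-SVP gives a barrier, counted from the separated molecules, that is 5.9 kcal/mol higher, in electronic energy in the gas phase.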